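Question: for the rearrangement `FC(F)(F)O[C:3]([CH2:6][CH2:1][CH:7]=[CH2:9])=[CH2:4]>>FC(F)(F)O[C:3](=[CH2:6])[CH2:4][CH2:9][CH:7]=[CH2:1]`, how high is the barrier, and by how much does the number differ from one level of theory to another?

Answer. One bond has to be made, C9-C4, and one has to be broken, C1-C6. Reading the labelled reactant `FC(F)(F)O[C:3]([CH2:6][CH2:1][CH:7]=[CH2:9])=[CH2:4]`, C9 is the terminal methylene carbon of the C9-C7 double bond, and C4 is the terminal methylene carbon of the C3-C4 double bond, whose inner carbon C3 bears the trifluoromethoxy group. The two alkene units are joined by the chain C3, C6, C1, C7. When the new bond C9-C4 forms, the central single bond C1-C6 breaks. C9-C7 drops to a single bond and C3-C4 drops to a single bond, while C7-C1 rises to a double bond and C6-C3 rises to a double bond. The product `FC(F)(F)O[C:3](=[CH2:6])[CH2:4][CH2:9][CH:7]=[CH2:1]` has the same plain structure as the reactant, `C=CCCC(=C)OC(F)(F)F`; only the labels have changed places. At the saddle point the reacting atoms C9, C4, C3, C6, C1 and C7 form a ring of six atoms, and its shape is a boat.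

The saddle point and the minima on both sides were optimised at B3LYP-D3(BJ)/def2-SVP in the gas phase; every other level is a single point on those geometries. A word on the convention is needed here: unless something else is named, an energy here is an electronic energy at B3LYP-D3(BJ)/def2-SVP in the gas phase, and a barrier is counted from the reactant at its lowest located minimum.

How high is the climb to the boat at the geometry's own level, and what does each of the other levels make of it? According to the calculation, the barrier in electronic energy above the reactant at its lowest located minimum in the gas phase, always with the saddle point and the minima on both sides as optimised at B3LYP-D3(BJ)/def2-SVP, comes to 38.0 kcal/mol at B3LYP-D3(BJ)/def2-SVP, 40.1 kcal/mol at B3LYP/6-31G(d), 37.3 kcal/mol at B3LYP-D3(BJ)/6-31G(d), 41.7 kcal/mol at M06-2X/6-31G(d), 39.0 kcal/mol at PBE0-D3(BJ)/def2-TZVP and 43.9 kcal/mol at ωB97X-D/6-311+G(d,p).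

What does the rearrangement release or cost, given that both sides are the same molecule? The optimised minima yield a reaction energy of 0.0 kcal/mol in electronic energy between the separate, relaxed molecules of the two sides at B3LYP-D3(BJ)/def2-SVP in the gas phase.

How does each single-point barrier stand against the value at the geometry's own level? Starting with the level that keeps the same family name, in electronic energy in the gas phase, the change from B3LYP-D3(BJ)/def2-SVP to B3LYP/6-31G(d)//B3LYP-D3(BJ)/def2-SVP raises the barrier, counted from the reactant at its lowest located minimum, by 2.1 kcal/mol. With the dispersion term kept, in electronic energy in the gas phase, the change from B3LYP-D3(BJ)/def2-SVP to B3LYP-D3(BJ)/6-31G(d)//B3LYP-D3(BJ)/def2-SVP moves the barrier, counted from the reactant at its lowest located minimum, by 0.7 kcal/mol, which counts as about the same. For the next level in the list, in electronic energy in the gas phase, the change from B3LYP-D3(BJ)/def2-SVP to M06-2X/6-31G(d)//B3LYP-D3(BJ)/def2-SVP raises the barrier, counted from the reactant at its lowest located minimum, by 3.7 kcal/mol. Then, in electronic energy in the gas phase, the change from B3LYP-D3(BJ)/def2-SVP to PBE0-D3(BJ)/def2-TZVP//B3LYP-D3(BJ)/def2-SVP moves the barrier, counted from the reactant at its lowest located minimum, by 0.9 kcal/mol, which counts as about the same. Finally, in electronic energy in the gas phase, the change from B3LYP-D3(BJ)/def2-SVP to ωB97X-D/6-311+G(d,p)//B3LYP-D3(BJ)/def2-SVP raises the barrier, counted from the reactant at its lowest located minimum, by 5.9 kcal/mol.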